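A: The step as drawn is `COc1cccc(/[CH:9]=[CH:7]/[C:8](C)=[N+:6]=[N-:5])c1>>COc1cccc([C@@H:9]2[CH:7]=[C:8](C)[N:6]=[N:5]2)c1`. Start with what sits on the reacting atoms. C9 carries one hydrogen and the methoxyphenyl ring, and it is joined by a double bond to C7. C7 carries one hydrogen and links C9 to C8. C8 carries a methyl group and is joined by a double bond to N6, the nitrogen with the formal positive charge. N5 stands at the open end of the chain, bonded to N6 alone, and carries the formal negative charge. The methoxy group stands meta to the ring carbon that bears C9.

B: And on the right of the arrow?

A: The product holds a five-membered ring. Its atoms are C9, C7, C8, N6 and N5. C9-N5 forms and is the one new bond. C7-C8 rises to a double bond, C9-C7 drops to a single bond and C8-N6 drops to a single bond. C9 keeps its hydrogen and the methoxyphenyl ring, C8 keeps the methyl group, and the formal charges are gone from N6 and N5.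

A: As drawn, from left to right, this step is a 1,5-electrocyclisation of a vinyldiazo compound to a 3H-pyrazole.

B: Which bond do we look at along the path, and on what terms?

A: The bond to look at is C9-N5. Unless something else is named, barriers are counted from the minimum at the reactant end of the path and given in electronic energy, in the gas phase, at B3LYP-D3(BJ)/def2-SVP. By bond order is meant the Wiberg bond order in the IAO basis.

B: Then put C9 and N5 on the path.

A: Looking at those two atoms, at 4% of the stretch of the path in which the bonds change, the electronic energy at B3LYP-D3(BJ)/def2-SVP in the gas phase is 16.5 kcal/mol above the minimum at the reactant end of the path, with C9-N5 at 2.62 Å (bond order 0.13).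

B: Where does the transition state lie?

A: The transition state is reached at 37% of the stretch of the path in which the bonds change.

B: How far has the bond change come there?

A: Judged by how far the bond change has come at the transition state, 34% (under 40% early, over 60% late), the transition state is early; the per cent of the stretch says where it lies on the way, which is another measure.

B: How high is the barrier?

A: The calculation gives a 22.1 kcal/mol barrier at B3LYP-D3(BJ)/def2-SVP in the gas phase, in electronic energy, above the minimum at the reactant end of the path. Beside it stands a 22.5 kcal/mol barrier at ωB97M-V/def2-TZVP//B3LYP-D3(BJ)/def2-SVP in the gas phase, in electronic energy, above the minimum at the reactant end of the path. The path has a single stage.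

B: How far along is C9-N5 at the next point?

A: Back at C9-N5, at 50% of the stretch of the path in which the bonds change, the electronic energy at B3LYP-D3(BJ)/def2-SVP in the gas phase is 21.0 kcal/mol above the minimum at the reactant end of the path, with C9-N5 at 2.12 Å (bond order 0.52). The point at 50% of that stretch is not the path's end: its energy stands 23.9 kcal/mol above the minimum at the product end of the path. The calculation finds a reaction energy of -2.9 kcal/mol at B3LYP-D3(BJ)/def2-SVP in the gas phase, in electronic energy, between the minima at the two ends of the path. On the same geometries the more reliable ωB97M-V/def2-TZVP gives this step a reaction energy of -13.2 kcal/mol.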